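How high is the barrier in front of this one new carbon-carbon bond? I write the step down: `C(=O)(O[C@H]1[C@@H]2C(=C)C(=O)O[C@H]([C@]([C@H]1[C:2](C(O)=O)=[CH2:6])(C)C=C)[C@H]2OC(=O)/C(C)=C\C)C(C)C.C[CH:4]C>>C1(=O)O[C@H]2[C@@H](OC(/C(C)=C\C)=O)[C@H]([C@@H]([C@H]([C:2]([CH2:6][CH:4](C)C)C(=O)O)[C@@]2(C)C=C)OC(C(C)C)=O)C1=C`. As drawn, the step is an attack of a carbon radical on the unsubstituted end of an alkene that bears a carbonyl group.

I start with the bonds. C6-C4 forms. C2-C6 drops to a single bond. Now the neighbours. C4 is the radical carbon of the isopropyl radical, and it carries two methyl groups. C6 is a bare methylene carbon. C2 carries the carboxylic acid group and is joined to a ring carbon of the substrate. In the product, C2 is the radical centre, with that acid group on it. The substrate holds other carbon-carbon double bonds too: a vinyl group, a methylene group on the lactone ring, and one in the unsaturated ester. I leave those aside and stay with C2 and C6.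

Two questions come next. How close are C4 and C6 in the transition state? Does the double bond stretch there? My reference for that bond is C2-C6 measuring 1.33 Å in the path's first minimum. The saddle point shows a C6-C4 length of 2.38 Å at the saddle, beside C2-C6 at 1.35 Å at the saddle. The product side has C6-C4 at 1.55 Å at the product end, beside C2-C6 of length 1.49 Å at the path's product end.

That settles the geometry, so I turn to the energy. For what follows, the measure is gas-phase electronic energy, from the complex of the two partners. Both energies and geometries were computed with the neural network potential OrbMol v2. How high is the climb? The computation shows a barrier that comes to 1.6 kcal/mol. And where does the step come out? I note a reaction energy that comes to -31.0 kcal/mol between the minima at either end. The barrier is counted from one conformer and arrangement of the partners, and a lower one may exist. The potential approximates ωB97M-V with def2-TZVPD.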